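Student: Take `C/[CH:9]=[N:3]/[CH:5](C)C>>C[C-:9]=[N+:3]=[C:5](C)C.[H][H]`: which bonds have to change in this step, and how large a barrier stands in the way?

Tutor: H9-H5 is the bond to be made, and C9-H9 and C5-H5 are the two to be broken. A hydrogen-hydrogen bond forms, two carbon-hydrogen bonds break and a carbon-nitrogen single bond becomes a double bond: this pattern the step shares with the other members of its class, steps that start from one molecule, all from two public data sets, all recomputed at one level. In the steps of one class the same bonds change and the same ones share an atom; the members have at most 7 non-hydrogen atoms.

Start with the one molecule on the left of the arrow, an imine. C9 is the carbon of its carbon-nitrogen double bond, and it carries a methyl group and H9. N3 is the nitrogen of that double bond, and it bears no hydrogen; its other neighbour is C5, joined by a single bond. C5, with its two methyl groups and H5, is the central carbon of an isopropyl group. Each hydrogen that is lost stands on a carbon bonded to N3, and neither comes from a methyl group.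

Two molecules stand on the right of the arrow. One is molecular hydrogen, with H9 and H5 joined by the new bond. In the other, C5-N3 rises to a double bond, and N3 now bears two double bonds and a formal positive charge. C9 bears a formal negative charge and has the methyl group as its one substituent, and C5 has two methyl groups and no hydrogen. The two formal charges cancel, and this product is neutral overall, as the imine is.

In this class one molecule passes through the saddle point; level, geometries and harmonic frequencies: B3LYP-D3(BJ)/def2-SVP; an ideal gas, 298.15 K, 1 atm; barriers count from the minimum at the reactant end of the path. Three terms lead from the electronic barrier to the free energy of activation: zero-point energy, thermal enthalpy, and minus the temperature times the entropy, each as a change. In free energy the barrier of this step reads 63.4 kcal/mol, in electronic energy 69.5 kcal/mol: they differ by the correction, -6.1 kcal/mol. The entropy term alone comes to -0.5 kcal/mol: a single molecule keeps its translation and nearly all its rotation on the way to the saddle point. Over 40 counted steps of the class: a median correction of -5.8 kcal/mol, -6.7 kcal/mol to -4.6 kcal/mol for four in five; this step's correction lies inside that range. With 5.8 kcal/mol taken off, the electronic barrier met the barrier in free energy within 1.2 kcal/mol in at least four of five counted steps; the same serves for a further step of the class. 69.5 kcal/mol less 5.8 kcal/mol leaves 63.7 kcal/mol; computed: 63.4 kcal/mol; the gap, 0.3 kcal/mol, lies inside the margin.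

How often such an estimate holds was counted on some computed cases of the class; for further cases it may hold less often.

This step's electronic barrier is better taken from ωB97M-V/def2-TZVP, which on the same geometries gives 77.4 kcal/mol.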